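Which way round does `C#Cc1ccccc1F` add across `C=[N+]([O-])C1CC1`: with its substituted carbon on carbon, or with its substituted carbon on oxygen?

I start with the atoms. In `C1CC1[N+:1](=[CH2:2])[O-:8]` the three-atom unit is C2, N1 and O8. C2 is doubly bonded to N1, N1 carries the positive charge and the cyclopropyl ring, and O8 carries the negative charge. In `Fc1ccccc1[C:5]#[CH:3]` the triple bond runs between C5 and C3. C5 bears the fluorinated benzene ring, and C3 bears a hydrogen. C2 and O8 are the two ends of the unit, C5 and C3 the two ends of the triple bond. That leaves exactly two ways of pairing them.

I write out one pairing: `C1CC1[N+:1](=[CH2:2])[O-:8].Fc1ccccc1[C:5]#[CH:3]>>Fc1ccccc1[C:5]1=[CH:3][O:8][N:1](C2CC2)[CH2:2]1`. Here C2-C5 forms and O8-C3 forms. This is the substituted carbon at carbon path. I write out the other: `C1CC1[N+:1](=[CH2:2])[O-:8].Fc1ccccc1[C:5]#[CH:3]>>Fc1ccccc1[C:5]1=[CH:3][CH2:2][N:1](C2CC2)[O:8]1`. Here C2-C3 forms and O8-C5 forms. This is the substituted carbon at oxygen path.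

Now I walk round the products. In `Fc1ccccc1[C:5]1=[CH:3][O:8][N:1](C2CC2)[CH2:2]1` the ring runs C5, C3, O8, N1, C2 and back to C5: five atoms. In `Fc1ccccc1[C:5]1=[CH:3][CH2:2][N:1](C2CC2)[O:8]1` it runs C5, C3, C2, N1, O8 and back to C5: five atoms again. On both paths C2-N1 drops to a single bond, and C5 and C3 end up joined by a double bond. The two products differ in what C5 and C3 are attached to.

That gives me my questions. How far has each new bond come at each transition state? How high is each barrier? What tells the two transition states apart?

I need one convention settled. By bond order is meant the Wiberg bond order in the IAO basis, by charge the IAO charge, at B3LYP-D3(BJ)/def2-SVP.

I take the pairing of C2 with C5. In both pairings the reacting atoms form a ring of five atoms at the saddle point. The optimised structure here has lengths of 2.21 Å for C2-C5 and 2.02 Å for O8-C3 at the transition state of the substituted carbon at carbon path. Are these two bonds matched in progress? At the transition state of the substituted carbon at carbon path, C2-C5 and O8-C3 are about equally far along.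

Now I switch to the pairing of C2 with C3. The calculation has lengths of 2.06 Å for C2-C3 and 2.37 Å for O8-C5 at the transition state of the substituted carbon at oxygen path. Which bond has come further here? At the transition state of the substituted carbon at oxygen path, O8-C5 is less advanced than C2-C3.

Where do these two structures stand along their paths? The transition state is early in both paths.

Next come the heights. Both paths start from the same two molecules. Unless the sentence names something else, read every energy as electronic energy at ωB97M-V/def2-TZVP on geometries from B3LYP-D3(BJ)/def2-SVP in the gas phase and every barrier as measured from the separated molecules. How high is each barrier? The barrier in electronic energy above the separated molecules at ωB97M-V/def2-TZVP//B3LYP-D3(BJ)/def2-SVP in the gas phase on the substituted carbon at oxygen path, 13.1 kcal/mol, and that on the substituted carbon at carbon path, 13.0 kcal/mol, are about the same. I want the gap stated plainly. The barrier in electronic energy above the separated molecules at ωB97M-V/def2-TZVP//B3LYP-D3(BJ)/def2-SVP in the gas phase of the substituted carbon at carbon path and that of the substituted carbon at oxygen path lie 0.1 kcal/mol apart, which counts as about the same. Where does that leave my opening question? The substituted carbon at carbon path and the substituted carbon at oxygen path lie too close to name a winner.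

I look at the far end of each path as well. The reaction energy in electronic energy between the separate, relaxed molecules of the two sides at ωB97M-V/def2-TZVP//B3LYP-D3(BJ)/def2-SVP in the gas phase on the substituted carbon at oxygen path, -53.1 kcal/mol, and that on the substituted carbon at carbon path, -52.5 kcal/mol, are about the same.

Now the atoms at the two saddle points, one at a time. C2 is the carbon end of the unit on both paths. What charge does it carry? The charge on C2 at the transition state of the substituted carbon at oxygen path, -0.19 e, and that at the transition state of the substituted carbon at carbon path, -0.18 e, are about the same. O8 meets a different partner on each path. What charge does it carry? The charge on O8 at the transition state of the substituted carbon at oxygen path, -0.45 e, is more negative than that at the transition state of the substituted carbon at carbon path, -0.42 e.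

That leaves the two carbons of the former triple bond. For the pairing of C2 with C5, the calculation has C5 with a charge of -0.10 e at the transition state of the substituted carbon at carbon path and C3 with a charge of -0.13 e. For the pairing of C2 with C3, it has C3 with a charge of -0.22 e at the transition state of the substituted carbon at oxygen path and C5 with a charge of 0.00 e.

One further pair of barriers remains to set beside the first. The barrier in electronic energy above the separated molecules at B3LYP-D3(BJ)/def2-SVP in the gas phase on the substituted carbon at carbon path, 8.3 kcal/mol, is higher than that on the substituted carbon at oxygen path, 6.1 kcal/mol.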